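`Cl/[CH:1]=[CH:9]/[CH:5]=[CH2:3].C1CC1[CH:6]=[O:8]>>Cl[C@@H:1]1[CH:9]=[CH:5][CH2:3][O:8][C@H:6]1C1CC1`

`[CH2:1]=[CH:9][CH:5]=[CH2:3].C1CC1[CH:6]=[O:8]>>C1CC1[C@H:6]1[CH2:1][CH:9]=[CH:5][CH2:3][O:8]1`

One class holds both reactions shown: taken from left to right as drawn, either one is a hetero-Diels-Alder reaction of a diene with a heterodienophile.

In both the chloro member and the hydrogen member, the left-hand side holds the same aldehyde, with a cyclopropyl group on C6 and a double bond between C6 and O8, and a four-carbon diene, with double bonds between C1 and C9 and between C5 and C3. The right-hand side of each is a single molecule built on a six-membered ring of C1, C9, C5, C3, O8 and C6, and the cyclopropyl group stands on C6 of that ring. Two bonds form in both reactions: C1-C6 and C3-O8. C1-C9, C5-C3 and C6-O8 each drop to a single bond, and C9-C5 rises to a double bond. The one group that is changed sits on C1, an atom whose bonds change, at the end of the diene: the chloro member carries a chlorine atom there, the hydrogen member a hydrogen atom. On the right-hand side the group is still on C1, now a ring atom bonded to C6 and C9. In the chloro member, C1 and C6 are both stereocentres as drawn; in the hydrogen member C6 alone is one, and C1 is a ring methylene.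

In the solvent model no structure is relaxed again: reactants and products stand as optimised in the gas phase; lower means further towards the negative; at 1.0 kcal/mol or less apart, two reaction energies are too close to call; both reaction energies are defined alike: the difference between the separate, relaxed molecules of the two sides, with the left-hand side subtracted; the reaction energies compared are electronic ones, from the single level B3LYP-D3(BJ)/def2-SVP.

In the gas phase, -24.4 kcal/mol is computed as the reaction energy of the chloro member, -22.6 kcal/mol as that of the hydrogen member; the difference comes to 1.8 kcal/mol, and the lower value belongs to the chloro member.

For the reaction energy in a conductor-like polarizable continuum model of acetonitrile the calculation returns -21.7 kcal/mol for the chloro member and -20.5 kcal/mol for the hydrogen member: the chloro member is lower in reaction energy by 1.2 kcal/mol.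

Subtracting the chloro member's reaction energy from the hydrogen member's gives the energy of a formal exchange: the hydrogen member's reaction forwards, the chloro member's backwards.

The shifts from the gas phase to the conductor-like model of acetonitrile are +2.7 kcal/mol (the chloro member) and +2.1 kcal/mol (the hydrogen member); the difference reads +1.8 kcal/mol in the gas phase and +1.2 kcal/mol in the conductor-like model of acetonitrile and so changes by 0.6 kcal/mol.

For 479 pairs from 470 reactions of the class, a pair's difference changes by a median of 0.6 kcal/mol, against 2.1 kcal/mol for a reaction energy alone, both as sizes; in eight pairs out of ten the change is 1.3 kcal/mol or less; 337 pairs can be ranked in the gas phase, and in the conductor-like model of acetonitrile the ranking is unchanged in 318, reversed in 1 and lost, as too close, in 18; this pair was itself counted.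

If a further pair from the class is to be judged, the difference in the gas phase serves as the estimate in the conductor-like model of acetonitrile, to within 1.3 kcal/mol eight times out of ten; of the 337 ranked pairs the ranking survives in 318; single reaction energies are shifted at least twice as much, 2.1 kcal/mol against 0.6 kcal/mol in the median; the accuracy of the continuum model is not what these counts test.

This pair: a change of 0.6 kcal/mol in the difference, within the 1.3 kcal/mol that covers eight pairs in ten; and the chloro member keeps the lower reaction energy from the gas phase to the conductor-like model of acetonitrile.

How often such an estimate holds was counted on some computed cases of the class; for further cases it may hold less often.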